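`C[N:7]([C:5](=O)[OH:1])[CH:8](C)C`

Four atoms make the ring I have to watch at the saddle point: O1, C5, N7 and C8. I start from `C[N:7]([C:5](=O)[OH:1])[CH:8](C)C`. N7 carries a methyl group, the isopropyl carbon C8 and the carboxyl carbon C5. C5 carries the hydroxyl oxygen O1. That is the connectivity. Now the products, `C[CH:8](C)[OH:1]` and `C[N:7]=[C:5]=O`.

O1 ends up on C8, with its hydrogen still attached. A new bond C8-O1 forms. C8-N7 breaks. C5-O1 breaks as well. N7-C5 rises to a double bond. I commit to that list: one bond forms, two bonds break, one changes its order. The hydroxyl group and the isopropyl group join each other, and the molecule splits into two.

The saddle point and the minima on both sides were optimised at B3LYP-D3(BJ)/def2-SVP. The other levels are single points on those geometries. I need a convention for what comes next: unless something else is named, an energy here is an electronic energy at B3LYP-D3(BJ)/def2-SVP in the gas phase, and a barrier is counted from the minimum at the reactant end of the path.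

My questions are these. What does the dispersion term do to the barrier of this step? What does a change of level do to it? How high is the barrier at each level?

I take the dispersion term as the opening item. The calculation finds that at B3LYP-D3(BJ)/def2-SVP, in electronic energy, the D3(BJ) dispersion term moves the barrier, counted from the minimum at the reactant end of the path, by 0.1 kcal/mol, which counts as about the same.

Next, the other level. I see that going from B3LYP-D3(BJ)/def2-SVP to M06-2X/def2-TZVP//B3LYP-D3(BJ)/def2-SVP, in electronic energy in the gas phase, raises the barrier, counted from the minimum at the reactant end of the path, by 4.7 kcal/mol.

Those are the shifts. Now the barriers themselves: on the geometries optimised at B3LYP-D3(BJ)/def2-SVP, the saddle point's and those of the minima on both sides, the barrier in electronic energy above the minimum at the reactant end of the path in the gas phase comes to 87.7 kcal/mol at B3LYP-D3(BJ)/def2-SVP, 87.7 kcal/mol at B3LYP/def2-SVP and 92.5 kcal/mol at M06-2X/def2-TZVP.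

What about the energy between the two ends? The geometry's own level has a reaction energy in electronic energy between the minima at the two ends of the path at B3LYP-D3(BJ)/def2-SVP in the gas phase that comes to 22.1 kcal/mol. With the dispersion term left out I find a reaction energy in electronic energy between the minima at the two ends of the path at B3LYP/def2-SVP//B3LYP-D3(BJ)/def2-SVP in the gas phase that comes to 20.2 kcal/mol. The remaining single points yield a reaction energy in electronic energy between the minima at the two ends of the path at M06-2X/def2-TZVP//B3LYP-D3(BJ)/def2-SVP in the gas phase that comes to 22.6 kcal/mol.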